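In `C[C@:9]12C[C@@H]([N+](=O)[O-])[C@H:1]([N:5]=[N:2]1)[N:6]=[N:8]2>>C[C:9]1=[N:2][N:5]=[CH:1][C@H]([N+](=O)[O-])C1.[N:6]#[N:8]`, C9 carries a methyl group and no hydrogen, and C1 carries one hydrogen. The neighbour of C1 on the carbon chain bears the nitro group, and the neighbour of C9 on that chain is a methylene group. These two chain carbons form one of three links between C9 and C1. The other two links are nitrogen pairs, each pair joined by a double bond: N2 and N5 in one, N8 and N6 in the other. N2 and N8 are bound to C9, N5 and N6 to C1. Three stereocentres are drawn in the reactant, at C9, at C1 and at the carbon with the nitro group. In the reaction C9-N8 and N6-C1 break, N8-N6 rises to a triple bond, and that pair leaves as dinitrogen. On the remaining side, C9-N2 rises to a double bond, C1-N5 rises to a double bond and N5-N2 drops to a single bond. The new ring has six members, two of them adjacent nitrogen atoms, and one stereocentre, the carbon with the nitro group.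

For this reaction's class there is a card (the numbers of one class's reactions, counted together), made from 37 reactions that we computed ourselves; as drawn, each is a retro-Diels-Alder loss of dinitrogen from the bridged adduct of an azine and an alkene or allene; these reactions all start from the adduct of 3-methyl-1,2,4,5-tetrazine, pyridazine or a 1,2,4-triazine, and ethene, a monosubstituted alkene, an (E)-1,2-disubstituted alkene, a 1,1-disubstituted alkene or a cyclopropene; in all they have 9 to 12 non-hydrogen atoms. The setting: electronic energy, ωB97M-V/def2-TZVP//B3LYP-D3(BJ)/def2-SVP, the gas phase; a barrier is measured from the minimum at the reactant end of the path. With 10.0 kcal/mol as their median, eight of ten of the card's barriers fall between 8.8 kcal/mol and 11.4 kcal/mol. With each member left out in turn, the median of the others misses its barrier by 0.8 kcal/mol on the mean and comes within two kcal/mol for 92% of them. This reaction's own estimate, made without it, is 10.0 kcal/mol. 11.4 kcal/mol is the barrier from this reaction's own calculation. This reaction's barrier falls at the upper edge of the span of eight of ten of the card's barriers, within 0.1 kcal/mol of that end. The estimate came out 1.4 kcal/mol too low, a miss larger than the card's mean error of 0.8 kcal/mol. The two breaking bonds go by length on the card: the shorter of each reaction with the shorter ones, the longer with the longer; at the saddle point, for one breaking bond the card's middle eight tenths run from 1.79 Å to 1.82 Å (C9-N8, set beside the card's shorter ones; the two are equally long here), the card's estimate is 1.81 Å, the calculated length 1.80 Å; for the other breaking bond the card's middle eight tenths run from 1.81 Å to 1.84 Å (N6-C1, set beside the card's longer ones), the card's estimate is 1.83 Å, the calculated length 1.80 Å.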